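`FC(F)[CH2:7][OH:8].C1C[C:6](=[O:5])C1>>FC(F)[CH:7]=[O:8].C1C[CH:6]([OH:5])C1`

`c1coc([CH2:7][OH:8])n1.C1C[C:6](=[O:5])C1>>c1coc([CH:7]=[O:8])n1.C1C[CH:6]([OH:5])C1`

Taken from left to right as drawn, the one reaction is an uncatalysed transfer of two hydrogens from an alcohol to a carbonyl group and so is the other.

Notes to self: common to both reactions is cyclobutanone on the left, with C6 as its carbonyl carbon and O5 as its oxygen, and cyclobutanol on the right, where C6 carries the hydroxyl group. The difluoromethyl member starts from the alcohol `[OH:8][CH2:7]C(F)F` and ends at the aldehyde `[O:8]=[CH:7]C(F)F`. The oxazol-2-yl member starts from the alcohol `[OH:8][CH2:7]c1ncco1` and ends at the aldehyde `[O:8]=[CH:7]c1ncco1`. The labels mean the same thing in both, so the bond changes need saying only once. New on the right-hand side: H7-C6 and H8-O5. Gone from the left-hand side: H7-C7 and O8-H8. C7-O8 rises to a double bond, and C6-O5 drops to a single bond. One group is swapped: difluoromethyl in one member, oxazol-2-yl in the other. On both sides of each reaction it is bonded directly to C7, which puts it on an atom whose bonds change. It lies in the molecule that holds C7 and O8; C6 and O5 belong to the other molecule.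

Lower means further towards the negative; at 1.0 kcal/mol or less apart, two reaction energies are too close to call; neither the level nor the medium changes: each number is a reaction energy at B3LYP-D3(BJ)/def2-SVP in the gas phase; right-hand side less left-hand side, taken between the separate, relaxed molecules of the two sides: that is either member's reaction energy; neither kind of energy has structures of its own: structures and harmonic frequencies are those of B3LYP-D3(BJ)/def2-SVP; zero-point correction means adding, for each molecule, the energy that its harmonic vibrations keep at absolute zero.

The difluoromethyl member has a reaction energy of 13.3 kcal/mol in electronic energy, the oxazol-2-yl member one of 5.9 kcal/mol: a difference of 7.4 kcal/mol, and the oxazol-2-yl member lies lower.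

For the reaction energy in the zero-point-corrected energy the calculation returns 13.3 kcal/mol for the difluoromethyl member and 6.8 kcal/mol for the oxazol-2-yl member: a difference of 6.5 kcal/mol, and the oxazol-2-yl member lies lower.

The difference, the oxazol-2-yl member's reaction energy less the difluoromethyl member's, is what a formal exchange would cost or give: the oxazol-2-yl member's reaction forwards together with the difluoromethyl member's backwards.

Between electronic energy and the zero-point-corrected energy the shifts in reaction energy are 0.0 kcal/mol for the difluoromethyl member, +0.9 kcal/mol for the oxazol-2-yl member; that takes the difference from -7.4 kcal/mol to -6.5 kcal/mol: a change of 0.9 kcal/mol.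

The count for this class covers 242 pairs built from 215 reactions: the median shift of a reaction energy is 0.3 kcal/mol in size, the median change of a difference 0.2 kcal/mol; eight in ten differences change by 0.4 kcal/mol or less; ranking is possible in electronic energy for 153 pairs: in the zero-point-corrected energy the ranking comes out the same in 145, opposite in none, too close to call in 8; this pair was itself counted.

In the case of one more pair from this class, take the difference as it stands in electronic energy and use that value in the zero-point-corrected energy: eight pairs out of ten stay within 0.4 kcal/mol; the lower member stays the lower in 145 of 153 pairs that can be ranked; one reaction energy alone shifts by 0.3 kcal/mol in the median, more than the 0.2 kcal/mol of a difference but short of double; the counts compare one setting with the other and give no verdict on the harmonic treatment.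

This pair's own difference changes by 0.9 kcal/mol between the two settings, outside the rule's 0.4 kcal/mol; and the oxazol-2-yl member keeps the lower reaction energy from electronic energy to the zero-point-corrected energy.

How often such an estimate holds was counted on some computed cases of the class; for further cases it may hold less often.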